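How far along its path does the saddle point of `C[Si](C)(C)Oc1cc[c:7](-[c:5]2[n:9][o:2][c:3](=O)[o:8]2)cc1>>C[Si](C)(C)Oc1cc[c:7]([N:9]=[C:5]=[O:8])cc1.O=[C:3]=[O:2]` lie, and does this step go with the others of its class?

Start with the bonds that have to be made and broken. C7-N9 forms, while C7-C5, N9-O2 and C3-O8 break. As drawn, from left to right, this step is a loss of carbon dioxide from a dioxazolone to an isocyanate (the Lossen type).

Now take the molecules one at a time. The reactant, `C[Si](C)(C)Oc1cc[c:7](-[c:5]2[n:9][o:2][c:3](=O)[o:8]2)cc1`, carries a five-membered ring made of two carbons, one nitrogen and two oxygens. Going round that ring, its atoms are C5, N9, O2, C3 and O8. C3 also holds a carbonyl oxygen outside the ring; this oxygen has no label and stays on C3 through the step. C5 is bonded to N9, to O8 and to C7, and C7 belongs to a benzene ring. The two carbons of the benzene ring next to C7 each bear a hydrogen. In the para position to C7, the benzene ring carries a trimethylsilyloxy group: an oxygen on the ring and, on that oxygen, a silicon with three methyl groups. This group stands in the same place in the product.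

Next, follow the atoms through the list of bonds. All the bonds that change lie among C7 and the ring atoms C5, N9, O2, C3 and O8. C7 is bonded to C5 in the reactant and to N9 in the product, so the benzene ring changes its partner from a carbon to a nitrogen. With N9-O2 and C3-O8 broken as well, the ring falls into two fragments. One fragment holds N9, C5 and O8. These three atoms stay joined in a chain and, with the benzene ring now on N9, make the isocyanate `C[Si](C)(C)Oc1cc[c:7]([N:9]=[C:5]=[O:8])cc1`. In that chain C5-N9 gains double-bond character and C5-O8 rises to a double bond, and C5 ends up bonded to N9 and O8 alone. The other fragment holds O2, C3 and the unlabelled oxygen, and it leaves as carbon dioxide, `O=[C:3]=[O:2]`. There O2-C3 rises to a double bond.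

Counted from the minimum at the reactant end of the path, the energies are electronic, at B3LYP-D3(BJ)/def2-SVP in the gas phase; how far a bond has come is measured by the share made of its change in Wiberg bond order from end to end of the path. This step's barrier is 41.2 kcal/mol and its reaction energy -43.5 kcal/mol. The saddle point has C7-N9 at 2.11 Å (bond order 0.21), C7-C5 at 1.52 Å (bond order 0.86), N9-O2 at 1.97 Å (bond order 0.33) and C3-O8 at 1.98 Å (bond order 0.28). The 65 steps of its class, computed alike, have a median of 45% for how far the four forming and breaking bonds have come at the saddle point, and eight of ten lie between 44% and 46%; here it is 44% on the mean: this step lies at the lower edge of that span. Up to a reaction energy of -46.0 kcal/mol, their median, these steps make up the more downhill half, with saddle points at a median of 45%; the other half at 46%: in this class the two halves do not part clearly; this step is of the less downhill half. Over 87 classes computed alike the classes' saddle points lie at a median of 27% in the most downhill third of the classes, by their median reaction energies (-107.9 kcal/mol to -31.5 kcal/mol), of 39% in the middle third and of 51% in the third at the uphill end (-9.5 kcal/mol to +39.7 kcal/mol); this step's class, at -46.0 kcal/mol, stands in the first third; for related steps textbooks know this direction, the more downhill the earlier the saddle point, as the Hammond postulate.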